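`Br[C:9]#[N+:8][O-:1].CC[C:3](C)=[CH2:5]>>CC[C@:3]1(C)[O:1][N:8]=[C:9](Br)[CH2:5]1`

`[CH:9]#[N+:8][O-:1].CC[C:3](C)=[CH2:5]>>CC[C@@:3]1(C)[O:1][N:8]=[CH:9][CH2:5]1`

The two reactions shown share their class: either one, taken from left to right as drawn, is a 1,3-dipolar cycloaddition of a nitrile oxide to an alkene.

The one change between the two is the group on C9: a bromine atom in the bromo member, a hydrogen atom in the hydrogen member. The left-hand side of each holds two molecules. One is the nitrile oxide, a chain of C9, N8 and O1, with C9 triple-bonded to the positively charged N8 and the negative charge on O1. The other is an alkene with a C5-C3 double bond, C5 being its methylene end. The right-hand side of each holds one neutral molecule, a five-membered ring of O1, N8, C9, C5 and C3. Two bonds are new there: C9-C5 and O1-C3. C5-C3 drops to a single bond, and the triple bond C9-N8 is now a double bond. The changed group sits directly on an atom whose bonds change, on both sides.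

Right-hand side less left-hand side, taken between the separate, relaxed molecules of the two sides: that is either member's reaction energy; reactants and products keep the structures optimised at B3LYP-D3(BJ)/def2-SVP, at whichever level their energy is computed; reaction energies are ranked with their signs, the more negative being the lower, and not ranked at 1.0 kcal/mol or less apart; only the level changes; the reaction energies stay electronic and in the gas phase.

The reaction energies at B3LYP-D3(BJ)/def2-SVP are -54.2 kcal/mol (the bromo member) and -45.8 kcal/mol (the hydrogen member); the bromo member's reaction energy is the lower of the two, by 8.4 kcal/mol.

Taken at ωB97M-V/def2-TZVP, the reaction energy is -61.4 kcal/mol in the bromo member's case and -51.9 kcal/mol in the hydrogen member's; the difference comes to 9.5 kcal/mol, and the lower value belongs to the bromo member.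

The hydrogen member's reaction energy less the bromo member's equals the energy of an exchange on paper, in which the hydrogen member's reaction runs forwards and the bromo member's backwards.

As the level changes, the bromo member's reaction energy shifts by -7.2 kcal/mol, the hydrogen member's by -6.1 kcal/mol; the difference was +8.4 kcal/mol and becomes +9.5 kcal/mol: a change of 1.1 kcal/mol.

For 865 pairs from 961 reactions of the class, a reaction energy shifts by 7.1 kcal/mol in the median, a difference by 0.5 kcal/mol (sizes only); eight in ten differences change by 1.1 kcal/mol at most; 624 pairs can be ranked at B3LYP-D3(BJ)/def2-SVP, and at ωB97M-V/def2-TZVP the ranking is unchanged in 542, reversed in none and lost, as too close, in 82; this pair is part of that count.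

For one more pair from the class, no correction is applied: the difference at B3LYP-D3(BJ)/def2-SVP is taken over at ωB97M-V/def2-TZVP, and eight times out of ten that misses by 1.1 kcal/mol or less; of the 624 ranked pairs the ranking survives in 542; for a single reaction energy the median shift is 7.1 kcal/mol, two times the difference's 0.5 kcal/mol or more; agreement between the two settings is counted; the accuracy of either level is a separate matter.

For this pair the rule is off by 1.1 kcal/mol, a miss within the 1.1 kcal/mol that covers eight pairs in ten; at B3LYP-D3(BJ)/def2-SVP as at ωB97M-V/def2-TZVP, the lower reaction energy belongs to the bromo member.

How often such an estimate holds was counted on some computed cases of the class; for further cases it may hold less often.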